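You asked which bonds change in this step, and the drawing answers at once. `[Rh+:3]<-1<-2<-3<-4([O:2]C(=[O:6])C)([N:1](C(=O)c5[cH:4]c([nH]n5)-c5ccc6c(c5)CCCC6)OC)<-[c]5([c-]4(C)[c]3([c]1([c]25C)C)C)C>>[Rh+:3]<-1<-2<-3<-45(<-[O:2]=C([OH:6])C)([N:1](C(=O)c6n[nH]c(-c7ccc8c(CCCC8)c7)[c:4]65)OC)<-[c]5([c]1([c-]4([c]3(C)[c]52C)C)C)C` As drawn, Rh3-C4 and H4-O6 form, and C4-H4 breaks. As drawn, the step is a metalation of an aromatic carbon by rhodium, with the proton passed to a bound carboxylate. Keep that picture in mind while we sort out the atoms. A neural network potential named OrbMol v2 provided both energies and geometries. Now read what sits on the metal. The ligands of Rh3 at the start include pentamethylcyclopentadienyl and acetate. Also on the metal is N1, which carries a methoxy group and a carbonyl group. That carbonyl leads to a five-membered ring holding a pair of adjacent nitrogens, and C4, with its H4, is a carbon of that ring. Further along, the ring carries a benzene ring fused to a saturated six-membered ring, and that part takes no share in the bond changes. The acetate holds O2 on the metal, while O6 sits on the same carbon with no bond to the metal.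

What does the drawing leave open? What is the total charge? The whole is neutral, as the charges drawn on the metal and on its ring cancel. Does anything link the metal and the ring carbon before the step? At the start C4 is within reach of Rh3, a contact that is not drawn. Does the energy count include loosening the acetate? Opening the carboxylate chelate comes before this step and is not in the barrier.

Now follow the atoms through the three points. At the saddle point Rh3-C4 is 2.15 Å; it is 2.48 Å before the step and 2.03 Å after the step. C4-H4 is 1.08 Å before the step and 1.33 Å in the transition state. At the transition state H4-O6 is 1.30 Å, after the step 0.99 Å. Rh3-O2 runs from 2.08 Å before the step to 2.13 Å at the saddle point and to 2.20 Å after the step. Does H4 travel in a line between C4 and O6? The angle C4-H4-O6 measures 172° at the transition state. How does the metal hold its neighbours around the incoming carbon? The angle O2-Rh3-C4 measures 96° in the transition state. The angle N1-Rh3-C4 is 78° at the saddle and 77° after the step. After the step, Rh3, N1, the carbonyl carbon, its ring carbon and C4 make a five-membered ring.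

Now for the energies. OrbMol v2 approximates ωB97M-V/def2-TZVPD; a small network taught at that level on similar steps corrected the electronic energies. One reference point anchors every figure that follows. Numbers mean gas-phase electronic energy, measured from the first minimum. The step makes a climb of 14.6 kcal/mol to the saddle point. The barrier is that of a single initial conformer. The end point then faces 12.0 kcal/mol for the reverse step. The step ends 2.6 kcal/mol above its start. Zero-point energy is left out of the electronic energies, and a hydrogen moves in this step. The remaining steps of the cycle were left out.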